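Student: How close can somebody come to this double hydrogen transfer from the drawings alone, and where would such a reading be off?

Let us begin with what the forecaster could see. It had the two reactants, `C[CH:6]=[CH2:2]` and `CC(O)(O)[CH:9]=[CH2:4]`, the two products, `C[CH2:6][CH3:2]` and `CC(O)(O)[C:9]#[CH:4]`, and the bonds that change. It had no energy, no length and no bond order from any calculation.

Read the drawings yourself before we go on. In the second reactant H9 sits on C9 and H4 sits on C4, and these two carbons share a double bond. In the products both hydrogens are on the other molecule. C6-H9 forms and C2-H4 forms, while C9-H9 breaks and C4-H4 breaks. C6 carries a methyl group. C9 is bonded to the carbon that bears a methyl group and two hydroxyl groups. At the transition state the reacting atoms, four carbons and two hydrogens, form a ring of six atoms.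

Now the reasoning from the structures. The forecaster reasoned that saturating one alkene would give back energy, but that turning the other alkene into an alkyne would cost more. It therefore expected the products to lie above the reactants. The forecaster thought that the diol group and the methyl group would change this balance only slightly. The forecaster argued that carbon centres should be poor donors of hydrogen, and that several strong bonds would have to reorganise in one ring. The barrier was expected to be heavy on both counts. The forecaster inferred that a transition state leading to such products should look like them, so that it would be late. It expected the breaking bonds to be stretched beyond their normal length, and it expected the forming bonds to be only somewhat longer than those. Of the two forming bonds, the one at C6 was guessed to be the slightly longer.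

The saddle point and the energies are the RGD1 data set's: electronic energies at B3LYP-D3/TZVP in the gas phase, each side as the set optimised it, each molecule on its own. The set assigned the saddle point to this reaction with a trained classifier and reports no path followed from it at a DFT level. Bond orders (Wiberg, IAO basis) and IAO charges are ours, at B3LYP-D3(BJ)/def2-SVP on the set's geometries.

We take geometry before energy. The forming bond at the methyl-bearing carbon comes first, and the optimised saddle point has C6-H9 measuring 1.35 Å at the transition state. On that distance, the forecast of 1.45 Å for C6-H9 is 0.10 Å longer than the calculated value and counts as a hit. Its partner on the donor side appears as C9-H9 measuring 1.35 Å. For the other hydrogen, H4, the structure shows C2-H4 measuring 1.30 Å and C4-H4 measuring 1.45 Å. The forecast of 1.40 Å for C4-H4 is 0.05 Å shorter than the calculated value and counts as a hit. But the guess that the forming bonds would be longer than the breaking ones does not hold: C2-H4 is shorter than C4-H4, and the two bonds to H9 are equally long.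

Lengths are one view of the ring, and bond orders are another. Around H9 the analysis finds a C6-H9 bond order of 0.48 and a C9-H9 bond order of 0.44. Around H4 it finds a C2-H4 bond order of 0.56 and a C4-H4 bond order of 0.38. The two carbon-carbon bonds of the ring show a C9-C4 bond order of 2.31 and a C6-C2 bond order of 1.29.

How far has each bond come at this one picture? For the pair that shares H9, C9-H9 and C6-H9 are about equally far along at the transition state. For the pair that shares H4, C4-H4 and C2-H4 are about equally far along at the transition state. Over the whole set, the four forming and breaking bonds have made 55% of their change in bond order on average at the transition state. As to where the saddle point stands between the two sides, the blind forecast that the transition state would be late does not hold: the transition state is central.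

The energies remain. Between the two sides the calculation gives a reaction energy of 21.9 kcal/mol. For the way back there is a reverse barrier above the separate products that comes to 37.6 kcal/mol. In the forward direction the saddle point stands at a barrier of 59.5 kcal/mol above the separate reactants. Regarding that height, the blind forecast of 58.0 kcal/mol for the barrier lies 1.5 kcal/mol under the calculated value and counts as a hit.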